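`CS(=O)(=O)[C:3]([CH:4]=[CH2:1])=[CH2:9].O=C[C:2](Br)=[CH2:8]`

The forecaster reasoned that a diene carrying a methylsulfonyl group on C3 should be a poorer source of electrons than a plain one. It reasoned that the other molecule should pull electrons as well, with a bromine and an aldehyde group both on C2. With both sides pulling, the forecaster expected a weak pairing and a barrier above that of a well-paired couple. For the two new bonds the forecaster argued that C1 and C8 should meet readily, both being unsubstituted ends. The forecaster thought that C2 would be slow to bond to C9, since C2 was to become a quaternary carbon and C9 stands next to the carbon that bears the sulfonyl group. The forecaster pictured the link between the unsubstituted ends as close to made and the other link as only starting. The forecaster concluded that the transition state should be central.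

Let us put the structures on the board before we go to the calculation. The whole step is `CS(=O)(=O)[C:3]([CH:4]=[CH2:1])=[CH2:9].O=C[C:2](Br)=[CH2:8]>>CS(=O)(=O)[C:3]1=[CH:4][CH2:1][CH2:8][C@@:2](Br)(C=O)[CH2:9]1`. To fix names, partner A is `[CH2:1]=[CH:4][C:3](=[CH2:9])S(C)(=O)=O`, which bears C1, C3, C4 and C9, and partner B is `[CH2:8]=[C:2](Br)C=O`, which bears C2 and C8. As drawn, C1-C8 forms and C9-C2 forms, so a six-membered carbocycle closes. C4-C3 rises to a double bond. C1-C4 drops to a single bond, C3-C9 drops to a single bond, and C8-C2 drops to a single bond. The reacting atoms make a ring of six at the saddle point, and its shape is endo, with the diene s-cis.

We begin with geometry. The optimised saddle point has C1-C8 measuring 2.02 Å at the transition state. For this bond, the forecast of 2.15 Å for C1-C8 was 0.13 Å too long, which counts as a hit. Across the ring we find C9-C2 measuring 2.67 Å. The forecast of 2.55 Å for C9-C2 was 0.12 Å too short, which counts as a hit.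

How far have the bonds come at that point? A word on definitions: the charges are IAO charges and the bond orders are of Wiberg's kind, in the IAO basis, at B3LYP-D3(BJ)/def2-SVP. In these terms C1-C8 stands at 48% of its change in bond order at the transition state, while C9-C2 stands at 18% of its change in bond order. We can also write that the two forming bonds have made 33% of their change in bond order on average. Inside the diene the calculation shows a C1-C4 bond order of 1.43 and a C4-C3 bond order of 1.32. On where the saddle point lies along the path, the blind forecast that the transition state would be central does not hold: the saddle point is early.

Now we need energies, and with them a convention: barriers are counted from the separated molecules; unless something else is named they are given in electronic energy, in the gas phase, at PBE0-D3(BJ)/def2-SVP//B3LYP-D3(BJ)/def2-SVP. We can split the climb into what it costs to bend each molecule and what they get back from each other: the 15.9 kcal/mol of electronic energy to distort partner A, the 9.8 kcal/mol of electronic energy to distort partner B and the electronic interaction energy of -20.9 kcal/mol between them add up to the barrier of 4.8 kcal/mol in electronic energy above the separated molecules at B3LYP-D3(BJ)/def2-SVP in the gas phase. The functional and the basis set matter for the height, and we write the values side by side: on the geometries optimised at B3LYP-D3(BJ)/def2-SVP, the saddle point's and those of the minima on both sides, the barrier in electronic energy above the separated molecules in the gas phase comes to 4.8 kcal/mol at B3LYP-D3(BJ)/def2-SVP, 14.6 kcal/mol at B3LYP/6-31G(d), 6.2 kcal/mol at PBE0-D3(BJ)/def2-TZVP, 13.2 kcal/mol at ωB97M-V/def2-TZVP and 3.2 kcal/mol at PBE0-D3(BJ)/def2-SVP. At the height of the climb itself, the blind forecast of 17.0 kcal/mol for the barrier in electronic energy above the separated molecules at PBE0-D3(BJ)/def2-SVP//B3LYP-D3(BJ)/def2-SVP in the gas phase was 13.8 kcal/mol too high.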